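Look at the drawing before anything else, and look at what sits on the reacting atoms. Here is the trifluoromethyl member as a whole: `FC(F)(F)/[CH:1]=[CH:7]/[CH:6]=[CH2:2].c1cc(C[CH:5]=[O:3])ccn1>>FC(F)(F)[C@@H:1]1[CH:7]=[CH:6][CH2:2][C@H:5](Cc2ccncc2)[O:3]1`. The aldehyde `[O:3]=[CH:5]Cc1ccncc1` brings C5 and O3, and C5 carries a hydrogen and the methylene that links it to the pyridine ring. The diene `[CH2:2]=[CH:6]/[CH:7]=[CH:1]/C(F)(F)F` brings four carbons in a row: C1, C7, C6 and C2. C2 is a bare methylene end. C1 is the other end of the diene, and it carries the trifluoromethyl group.

What do all the members share? Two bonds form, C2-C5 and C1-O3. As drawn, C5-O3 drops to a single bond, C7-C1 drops to a single bond, C2-C6 drops to a single bond, and C6-C7 rises to a double bond. At the transition state the reacting atoms form a ring of six atoms. You can see the result in the product `FC(F)(F)[C@@H:1]1[CH:7]=[CH:6][CH2:2][C@H:5](Cc2ccncc2)[O:3]1`. C1 now holds the trifluoromethyl group and O3, while C5 holds O3, C2 and the methylene toward the pyridine ring.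

What differs, then? Only the group on C1. The bromo member starts from `[CH2:2]=[CH:6]/[CH:7]=[CH:1]/Br`, the chloro member from `[CH2:2]=[CH:6]/[CH:7]=[CH:1]/Cl`, the hydrogen member from `[CH2:2]=[CH:6][CH:7]=[CH2:1]` and the fluoro member from `[CH2:2]=[CH:6]/[CH:7]=[CH:1]/F`. The aldehyde stays the same throughout. Sort the members by what touches C1. In the bromo, chloro and fluoro members a halogen atom is bonded straight to C1. In the trifluoromethyl member a carbon is bonded to C1, and the three fluorines sit on that carbon. In the hydrogen member C1 is a bare methylene end, just as C2 is. So the variation sits directly on an atom that takes up a new bond, the one to O3.

What would you expect from these drawings alone? The forecaster reasoned that the barrier should depend on how well the diene can push electron density toward C5. The forecaster thought that it would also depend on how well the group on C1 could tolerate partial positive character there. The forecaster judged that the hydrogen member would have the lowest barrier because it would carry no inductive penalty. The forecaster expected that the trifluoromethyl member would have the highest barrier because a strong inductive acceptor would stand on the very atom that had to bear the electron deficiency. The forecaster pictured each halogen as combining inductive withdrawal with a lone pair that could donate into the diene. The forecaster argued that fluorine would withdraw most strongly and that its lone pair would not compensate enough at C1. The forecaster thought that the heavier halogens would withdraw less and would soften the developing charge at C1 more effectively. The forecaster judged that bromine would do this slightly better than chlorine. The forecaster expected that the barriers would rise from the hydrogen member through the bromo, chloro and fluoro members to the trifluoromethyl member.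

Now to the calculation. Energies are given in electronic energy at ωB97M-V/def2-TZVP//B3LYP-D3(BJ)/def2-SVP in the gas phase and a barrier is counted from the separated molecules, unless something else is named. Concerning the sequence of the five, the blind forecast that the barriers would rise in the order the hydrogen member, the bromo member, the chloro member, the fluoro member and the trifluoromethyl member does not hold: in rising order of the barrier in electronic energy above the separated molecules at ωB97M-V/def2-TZVP//B3LYP-D3(BJ)/def2-SVP in the gas phase: the fluoro member, 19.8 kcal/mol; the chloro member, 21.9 kcal/mol, and the bromo member, 22.3 kcal/mol, about the same; the hydrogen member, 23.7 kcal/mol; the trifluoromethyl member, 24.8 kcal/mol. Keep in mind a range of 5.0 kcal/mol between the lowest and the highest value of the barrier in electronic energy above the separated molecules at ωB97M-V/def2-TZVP//B3LYP-D3(BJ)/def2-SVP in the gas phase in the series. Beside it stands a range of 4.1 kcal/mol between the lowest and the highest value of the barrier in electronic energy above the separated molecules at B3LYP-D3(BJ)/def2-SVP in the gas phase in the series.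

Which other quantity changes from member to member along with the barrier? Ask about one at a time, and start with the reaction energy. In rising order of the reaction energy in electronic energy between the separate, relaxed molecules of the two sides at ωB97M-V/def2-TZVP//B3LYP-D3(BJ)/def2-SVP in the gas phase: the fluoro member, -36.1 kcal/mol; the chloro member, -30.2 kcal/mol, and the bromo member, -29.6 kcal/mol, and the trifluoromethyl member, -29.6 kcal/mol, and the hydrogen member, -29.3 kcal/mol, about the same.

Next comes the geometry of the transition state: how far apart are C2 and C5 there? In rising order of the length of C2-C5 at the transition state: the bromo member, 1.92 Å, and the chloro member, 1.93 Å, about the same; the trifluoromethyl member, 2.01 Å, and the fluoro member, 2.02 Å, and the hydrogen member, 2.02 Å, about the same. Does that distance go along with the barrier? Among the five members, in four of the six pairs that differ in both, the lower barrier in electronic energy above the separated molecules at ωB97M-V/def2-TZVP//B3LYP-D3(BJ)/def2-SVP in the gas phase goes with the shorter C2-C5 distance at the transition state, in the other two with the longer: the two do not go one way together; in three further pairs the barrier differs though that distance does not.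

Now the bonds themselves, taken by how far each has come. The charges are IAO charges and the bond orders are of Wiberg's kind, in the IAO basis, at B3LYP-D3(BJ)/def2-SVP. For the carbon-oxygen bond, in rising order of the share of its change in bond order that C1-O3 has made at the transition state: the bromo member, 25%, and the chloro member, 26%, and the fluoro member, 28%, about the same; the hydrogen member, 35%, and the trifluoromethyl member, 35%, about the same. On the carbon-carbon side, C2-C5 stands at 50% of its change in bond order at the transition state of the trifluoromethyl member, C2-C5 stands at 54% of its change in bond order at the transition state of the bromo member, and C2-C5 stands at 53% of its change in bond order at the transition state of the chloro member. For the two members still to come, C2-C5 stands at 50% of its change in bond order at the transition state of the hydrogen member, and C2-C5 stands at 49% of its change in bond order at the transition state of the fluoro member. Now set the two new bonds against each other within single members. C2-C5 is further along than C1-O3 at the transition state of the chloro member. At the transition state of the fluoro member, C2-C5 is further along than C1-O3, and at the transition state of the bromo member, C2-C5 is further along than C1-O3.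

And where on the path does each transition state stand? The transition state of the trifluoromethyl member is central, and the transition state of the hydrogen member is central. Among the three members with a halogen on C1, the transition state of the bromo member is early, the transition state of the chloro member is early, and the transition state of the fluoro member is early.

Now return to C1, the atom that carries the varied group. The calculation finds a charge of -0.05 e on C1 at the transition state of the trifluoromethyl member, a charge of -0.08 e on C1 at the transition state of the bromo member and a charge of -0.03 e on C1 at the transition state of the chloro member. Beside these stand a charge of -0.13 e on C1 at the transition state of the hydrogen member and a charge of 0.29 e on C1 at the transition state of the fluoro member. Does the charge on C1 go along with the barrier here? Among the five members, in six of the eight pairs that differ in both, the lower barrier in electronic energy above the separated molecules at ωB97M-V/def2-TZVP//B3LYP-D3(BJ)/def2-SVP in the gas phase goes with the more positive charge on C1 at the transition state, in the other two with the more negative; in one further pair the barrier differs though that charge does not.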